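The structure is drawn here: `c1cc(F)[c:7]([cH:3]c1)[NH:5][C:4]([C@H:6]1Cc2c(cc(OC)c(OC3CCCC3)c2)C(=[N:1]1)c1ccccc1)=[O:8]` The source of both energies and geometries is a neural network potential, OrbMol v2. Starting from the methoxy group, a benzene ring carries that group and a cyclopentyloxy group on adjacent carbons. This ring is fused to a six-membered ring containing a methylene group, C6, N1 and an imine carbon that bears a phenyl group. N1 is bonded to C6, and C6 carries the carbonyl carbon C4, which holds O8. From C4 the chain reaches N5, which bears H5 and C7 of a fluorophenyl ring. The fluorine sits on one ring carbon beside C7, and C3 lies on the other side. The motion is a rotation about the bond from carbon to nitrogen of an N-aryl amide.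

The forecaster read C4-N5 as a secondary amide bond whose rotation would break the donation of the nitrogen lone pair into the carbonyl, and judged that the aryl group and its electron-withdrawing ortho fluorine already weakened that donation, which pointed to a barrier below that of a simple alkyl amide. The start looked especially favourable, with the aryl group on the O8 side, H5 reaching N1 in a tight contact and perhaps sensing the fluorine, and the ring hydrogen on C3 lying beside O8 to hold the ring in the amide plane. Losing all these contacts during the rotation, the forecaster reasoned, would deepen the starting well and push the barrier somewhat upward. In the end state, the aryl group was pictured beside the crowded C6 and twisted out of the amide plane, with H5 facing O8 without real attraction. That change was costed as the penalty simple anilides pay plus the lost contact to N1, an uphill step. At the transition state, the forecaster pictured a pyramidal nitrogen with its lone pair out of line with the carbonyl, and therefore a stretched C4-N5.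

The calculation then traced the turn from end to end. The potential was built to copy ωB97M-V in def2-TZVPD. In the first minimum C7 stands on the side of O8, and in the second minimum H5 does. Values are gas-phase electronic energy, measured from the starting form. The path crosses a saddle point 23.4 kcal/mol above the start. The path started from one starting conformer. The forecast of 18.0 kcal/mol for the barrier ended up 5.4 kcal/mol too low. The second minimum sits 8.2 kcal/mol above the first. That leaves 15.2 kcal/mol for the reverse step. The guess for end minus start, 5.5 kcal/mol, came out 2.7 kcal/mol too low.

The geometry along the path gives the remaining detail. C4-N5 runs from 1.36 Å through 1.45 Å at the saddle to 1.37 Å. The guess for the axis at the transition state, 1.43 Å, turned out 0.02 Å too short. The angle sum at N5 is 360° in the first minimum, about 340° in the transition structure and 359° in the second minimum. Only one of the two ways over the top was calculated. In the first minimum the contact H5···N1 is 2.0 Å, at the saddle point 4.3 Å, in the second minimum 4.1 Å. The dihedral angle O8-C4-N5-H5 runs from about 180° through 70° in the transition state to about 10°. In the first minimum the dihedral angle O8-C4-N5-C7 is about 0°, at the transition state -60°, in the second minimum about 180°. At the saddle point C7 and H5 straddle the carbonyl plane and lean toward O8. The group joined through C6-C4 turns as well. At the transition state C4-C6 reads 1.51 Å; it is 1.53 Å in the first minimum and 1.52 Å in the second minimum. N5-C7 turns as well on the way. In the first minimum the departure from flat about N5-C7 is about 0°, at the transition state about 30°, in the second minimum about 50°.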